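`C=C/[CH:8]=[N+:3](/C)[O-:7].C/[CH:2]=[CH:9]/C>>C=C[C@H:8]1[N:3](C)[O:7][C@H:9](C)[C@H:2]1C`

`C=C/[CH:8]=[N+:3](/C)[O-:7].C/[CH:9]=[CH:2]/[N+](=O)[O-]>>C=C[C@H:8]1[N:3](C)[O:7][C@H:9](C)[C@H:2]1[N+](=O)[O-]`

The two reactions drawn here belong to one class: read from left to right, each is a 1,3-dipolar cycloaddition of a nitrone to an alkene.

The single change between the two structures lies on C2 of the alkene: the methyl member carries a methyl group there, and the nitro member carries a nitro group, joined through its nitrogen. The nitrone is the same molecule in both members. Its reacting chain runs from C8 through N3 to O7. C8 bears a vinyl group and is double-bonded to N3, N3 bears a methyl group and a formal positive charge, and O7 bears a formal negative charge. In the alkene, C2 and C9 are joined by a trans double bond, and C9 bears a methyl group in both members. Two bonds form, C8-C2 and O7-C9, and none breaks. C8-N3 drops to a single bond, and C2-C9 drops to a single bond. The varied group sits directly on C2, one end of the new C8-C2 bond. Each product is a saturated five-membered ring that runs O7, N3, C8, C2, C9. In it, N3 keeps its methyl group, C8 its vinyl group and C9 its methyl group, while C2 carries the methyl or nitro group of its member. Both products are free of formal charges on N3 and O7.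

The barriers are given in electronic energy, in the gas phase; the two barriers have the same kind of zero: the separated molecules; no lower barrier is named where the two lie within 1.0 kcal/mol; both levels use one set of geometries, optimised at B3LYP-D3(BJ)/def2-SVP.

At B3LYP-D3(BJ)/def2-SVP the barrier is 14.9 kcal/mol for the methyl member and 4.9 kcal/mol for the nitro member, a gap of 10.0 kcal/mol with the nitro member as the lower.

The methyl member's barrier stands at 20.7 kcal/mol and the nitro member's at 11.1 kcal/mol at B3LYP-D3(BJ)/def2-TZVP; between the two lies a gap of 9.6 kcal/mol, the nitro member being the lower.

Going from B3LYP-D3(BJ)/def2-SVP to B3LYP-D3(BJ)/def2-TZVP, the barrier of the methyl member moves by +5.8 kcal/mol, that of the nitro member by +6.2 kcal/mol: the gap (the nitro member's barrier less the methyl member's) goes from -10.0 kcal/mol to -9.6 kcal/mol and so moves by 0.4 kcal/mol.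

Among 348 counted pairs that 443 reactions of the class form, a gap moves by 0.5 kcal/mol in the median where a barrier moves by 5.6 kcal/mol (sizes alone), and by 1.0 kcal/mol or less in eight pairs of ten; 252 of the pairs have a gap that is called at B3LYP-D3(BJ)/def2-SVP: at B3LYP-D3(BJ)/def2-TZVP the order is kept in 223 of these, turned round in 2 and too close to call in 27; this pair is one of those counted.

If a further pair of this class is in question, the gap at B3LYP-D3(BJ)/def2-SVP stands for the gap at B3LYP-D3(BJ)/def2-TZVP, give or take 1.0 kcal/mol in eight cases of ten; a barrier by itself moves by 5.6 kcal/mol in the median, at least twice as far as a gap (0.5 kcal/mol); the 1.0 kcal/mol comes from the spread of the gaps' moves and says nothing of the error of either level.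

This pair's own move of the gap, 0.4 kcal/mol, lies within the 1.0 kcal/mol that covers eight cases of ten; the nitro member has the lower barrier at B3LYP-D3(BJ)/def2-SVP and at B3LYP-D3(BJ)/def2-TZVP alike: the order holds.

How often such an estimate holds was counted on some computed cases of the class; for further cases it may hold less often.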